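Boron is the centre of this case. In the reaction as drawn, `C[B:8](c1ccncc1)[CH2:3][C:7]#[N:5]>>C[B:8](c1ccncc1)[N:5]=[C:7]=[CH2:3]`, the left-hand structure has B8 bonded to three carbon atoms: that of a methyl group, a carbon of a pyridine ring, namely the one opposite the ring nitrogen, and the methylene carbon C3. C3 in turn carries the cyano group, made up of C7 and N5. On the right, B8 still bears the methyl group and the pyridine ring, and its third partner is N5. The chain C3, C7, N5 stays connected in the same sequence, with a methylene end at C3 and a C7 that bears no hydrogen on either side. Neither structure carries a formal charge. The ring nitrogen has no label and takes no part in the bonds that change as drawn.

As drawn, from left to right, this step is a 1,3 shift of boron from carbon to nitrogen in alpha-boryl nitriles.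

At boron, B8-N5 forms and B8-C3 breaks. Within the chain, C3-C7 rises to a double bond, and C7-N5, a triple bond in the left-hand structure, is a double bond in the right-hand one. The drawing leaves open what it costs to carry boron along this chain and where on the path the transition state stands. Energies and distances have to come from the calculation.

Here the level is B3LYP-D3(BJ)/def2-SVP in the gas phase, energies are told in electronic energy and a barrier is measured from the minimum at the reactant end of the path, save where something else is named. Bond orders are Wiberg bond orders in the IAO basis.

Along the path, the atoms to watch are B8, N5 and C3, and the distances to read are those of B8-N5 and B8-C3. The point at 24% of the stretch of the path in which the bonds change has an electronic energy at B3LYP-D3(BJ)/def2-SVP in the gas phase of 16.4 kcal/mol above the minimum at the reactant end of the path, with 2.20 Å for B8-N5 (bond order 0.23), 1.65 Å for B8-C3 (0.81).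

Where does the transition state lie? The transition state lies at 49% of the stretch of the path in which the bonds change.

How high is that saddle point? The calculation gives a barrier that comes to 25.5 kcal/mol in electronic energy above the minimum at the reactant end of the path at B3LYP-D3(BJ)/def2-SVP in the gas phase. Beside it stands a barrier that comes to 25.0 kcal/mol in electronic energy above the minimum at the reactant end of the path at ωB97M-V/def2-TZVP//B3LYP-D3(BJ)/def2-SVP in the gas phase.

Is this transition state early, central or late by the bond orders? Early or late is judged here by the bond orders: on average the two forming and breaking bonds have come 55% of their way at the transition state (early under 40%, late over 60%), which makes it central; the place on the way, in per cent of the stretch, is a second measure. The path has a single stage.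

The distances from B8 to N5 and to C3 are the ones to read again on the far side of the saddle point. The point at 98% of the stretch of the path in which the bonds change has an electronic energy at B3LYP-D3(BJ)/def2-SVP in the gas phase of 10.1 kcal/mol above the minimum at the reactant end of the path, with 1.48 Å for B8-N5 (bond order 0.99), 3.09 Å for B8-C3 (0.04).

From the point at 98% of that stretch the energy has 18.8 kcal/mol yet to fall to the minimum at the product end of the path. The step as a whole carries a reaction energy that comes to -8.7 kcal/mol in electronic energy between the minima at the two ends of the path at B3LYP-D3(BJ)/def2-SVP in the gas phase. This step's reaction energy is better taken from ωB97M-V/def2-TZVP, which on the same geometries gives -1.6 kcal/mol.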